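`O=[C:7]=[CH:8]C(F)(F)F.CC(C)[C:6](C)=[C:1]=O`

Question: which bonds change when these two ketenes combine, and how high is the barrier of the step? A trifluoromethyl group and one hydrogen sit on C8 of `O=[C:7]=[CH:8]C(F)(F)F`, and C8 is doubly bonded to C7, the carbon that also carries a doubly bonded oxygen. A methyl group and an isopropyl group sit on C6 of `CC(C)[C:6](C)=[C:1]=O`, and C6 is doubly bonded to C1, again a carbon that also carries a doubly bonded oxygen. The whole step reads `O=[C:7]=[CH:8]C(F)(F)F.CC(C)[C:6](C)=[C:1]=O>>CC(C)[C@:6]1(C)[C:7](=O)[C@@H:8](C(F)(F)F)[C:1]1=O`. As drawn, from left to right, this step is a [2+2] cycloaddition of two ketenes to a cyclobutane-1,3-dione.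

C8 and C6 are the ends that bear the substituents; C7 and C1 are the ends that bear oxygen. Two bonds form, C8-C1 and C7-C6, and each of them joins a substituent-bearing end of one ketene to an oxygen-bearing end of the other. C8-C7 drops to a single bond, and C6-C1 drops to a single bond. The two carbon-oxygen double bonds stay as drawn, and no bond breaks. The product `CC(C)[C@:6]1(C)[C:7](=O)[C@@H:8](C(F)(F)F)[C:1]1=O` holds a new four-membered carbon ring, running C6, C7, C8, C1, with a carbonyl oxygen on C7 and on C1. C6 now bears its methyl and isopropyl groups beside two ring bonds, C8 its hydrogen and trifluoromethyl group beside two ring bonds, and both atoms are drawn as stereocentres.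

Counted from the separated molecules: electronic energies, gas phase, geometries from B3LYP-D3(BJ)/def2-SVP throughout. This step's barrier is 23.5 kcal/mol at B3LYP-D3(BJ)/def2-SVP and 28.6 kcal/mol at B3LYP-D3(BJ)/def2-TZVP: it moves by +5.1 kcal/mol. Of its class 99 steps are computed alike: for them that move has a median of +3.0 kcal/mol, and eight of ten lie between +1.7 kcal/mol and +4.0 kcal/mol: this step lies over the upper end of that span. The barrier at B3LYP-D3(BJ)/def2-SVP with the class's median added came within 1.3 kcal/mol of the barrier at B3LYP-D3(BJ)/def2-TZVP in eight of ten or more of these steps: allow for as much on a next step of the class. For this step the sum is 26.5 kcal/mol and the barrier at B3LYP-D3(BJ)/def2-TZVP 28.6 kcal/mol: 2.1 kcal/mol apart, outside the allowance; without the median added the miss is 5.1 kcal/mol; this step is itself among the 99 steps counted.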